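The question: how does `C/C=[S+]/[O-]` add to the triple bond of `C#CC(C)=O` to give the ring `CC(=O)C1=COS[C@H]1C`, and how do the bonds change along the path?

At the reactant end stand two separate molecules, labelled as in `C/[CH:3]=[S+:7]/[O-:4].CC(=O)[C:6]#[CH:9]>>CC(=O)[C:6]1=[CH:9][O:4][S:7][C@H:3]1C`. In the sulfur compound, `C/[CH:3]=[S+:7]/[O-:4]`, C3 carries a methyl group and one hydrogen and is doubly bonded to S7, and S7 holds O4. The drawing places a formal positive charge on S7 and a formal negative charge on O4. In the alkyne, `CC(=O)[C:6]#[CH:9]`, C6 carries the acetyl group and is triply bonded to C9, the terminal carbon with its hydrogen.

The product is a five-membered ring, and its drawing carries no formal charges. Going round it, the atoms are C3, S7, O4, C9 and C6. C3 keeps its methyl group and its hydrogen, C6 keeps the acetyl group, and C9 keeps its hydrogen. Each end of the triple bond gains one new partner. Two bonds form: C3-C6 and O4-C9. C3-S7 drops to a single bond, and C6-C9 drops to a double bond.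

Three things are open. Where on the path does the transition state lie? How high is the barrier? Do the two new bonds change in a single stretch or one after the other?

To follow the path, two conventions are needed. Unless something else is named, an energy here is an electronic energy at B3LYP-D3(BJ)/def2-SVP in the gas phase, and a barrier is counted from the complex of the two partners. In addition, by bond order is meant the Wiberg bond order in the IAO basis.

The place to look is the pair of gaps that are to close, one between C3 and C6 and one between O4 and C9. 2% into the stretch of the path in which the bonds change, the electronic energy at B3LYP-D3(BJ)/def2-SVP in the gas phase stands at 6.3 kcal/mol above the complex of the two partners; C3-C6 is 2.77 Å long (bond order 0.04), O4-C9 is 2.37 Å long (0.10).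

Next comes the top of the climb, the saddle point between the two ends of the path. The transition state comes at 32% of the stretch of the path in which the bonds change. As for its character, judged by how far the bond changes have come, the transition state is early.

The height of this saddle point is the next matter. The path has a barrier in electronic energy above the complex of the two partners at B3LYP-D3(BJ)/def2-SVP in the gas phase that comes to 14.7 kcal/mol. Right beside it, the calculation places a barrier in electronic energy above the complex of the two partners at ωB97M-V/def2-TZVP//B3LYP-D3(BJ)/def2-SVP in the gas phase that comes to 22.0 kcal/mol.

Now each new bond is taken by itself, and the mark to look for is the middle of its change. O4-C9 is half changed at 39% of the stretch of the path in which the bonds change. For the other new bond, C3-C6 is half changed at 47% of that stretch. As for the course of the whole change, along the path the bonds change in one stage.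

What remains is the product end, where the five-membered ring is closed and the same two contacts are to be read once more as bonds of the ring. 99% into the stretch of the path in which the bonds change, the electronic energy at B3LYP-D3(BJ)/def2-SVP in the gas phase stands at 45.6 kcal/mol below the complex of the two partners; C3-C6 is 1.54 Å long (bond order 0.96), O4-C9 is 1.37 Å long (1.07).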